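The forecaster could see the two drawn structures, the labels on the reacting atoms and the roster of bonds that change. It could see no geometry of the saddle point, no energy and no bond order. The starting material is `C/[C:8](=[CH:2]\O)[C@@H:9](C)[CH:7]=O`, an open chain with an enol double bond joining C8 and C2, a hydroxyl group on C2, a methyl group on C8, and next door the carbon C9, which carries a methyl group and the formyl carbon C7. The product is `C[C@:8]1([CH:7]=O)[C@H:2](O)[C@H:9]1C`, a ring of three carbons made of C8, C2 and C9, with the formyl group now sitting on C8. Reading one drawing against the other, C9-C2 forms, C8-C7 forms and C9-C7 breaks. The double bond C8-C2 drops to a single bond. The formyl group moves from one carbon to its neighbour, and the small ring closes in the same step.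

From these structures the forecaster reasoned that the formyl group should migrate readily, since its carbonyl pi system could bridge both carbons while partly bonded to each. It thought that the hydroxyl group would make the double bond richer in electrons and would help C2 take up the new bond from C9. Against that, the forecaster judged that building a three-membered ring while a carbon-carbon bond is cut should be costly with no outside help. Its guessed barrier was meant to balance these two considerations. The forecaster argued that the forming and the breaking bond share the carbon C9 and that the cost of the small ring would arrive toward the end of the path. It therefore expected the changes to run evenly and the saddle point to lie midway between open chain and closed ring. The breaking bond was expected to be clearly stretched, and the forming ring bond was expected to be a touch longer than the breaking one.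

Now to the optimised saddle point, where the reacting atoms form a ring of four atoms. The ring-closing contact comes first, and the geometry shows C9-C2 measuring 2.24 Å at the transition state. On this distance, the forecast of 2.05 Å for C9-C2 was 0.19 Å too short. For scale, the finished ring has C9-C2 measuring 1.49 Å at the product end of the path. The bond that the formyl group gives up starts as C9-C7 measuring 1.52 Å at the reactant end of the path. In the saddle-point structure one finds C9-C7 measuring 1.76 Å at the transition state. The forecast of 1.95 Å for C9-C7 was 0.19 Å too long. The third bond, the one that the formyl carbon makes to its new home, appears as C8-C7 measuring 1.51 Å, and C9-C7 at the transition state, 1.76 Å, is longer than C8-C7, 1.51 Å.

Lengths are one way to look at a half-made bond, and bond orders are another. A word on terms: by bond order is meant the Wiberg bond order in the IAO basis, by charge the IAO charge. Bond by bond, C8-C7 has made 85% of its change in bond order at the transition state, while C9-C2 has made 36% of its change in bond order. For the departing bond, C9-C7 has made 39% of its change in bond order. With C8-C7 well ahead, the changes run less evenly than the forecaster expected. The calculation adds that along the path C9-C2 lags behind C8-C7 and that along the path C9-C7 lags behind C8-C7. As an overall figure, on average the three forming and breaking bonds stand at 53% of their change in bond order at the transition state. Concerning where the saddle point lies between the two ends, the blind forecast that the transition state would be central holds: this is a central transition state.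

What remains is the price of the step. The convention is this: energies are given in electronic energy at B3LYP-D3(BJ)/def2-SVP in the gas phase, unless something else is named, and a barrier is counted from the minimum at the reactant end of the path. The two ends of the path are separated by a reaction energy in electronic energy between the minima at the two ends of the path at B3LYP-D3(BJ)/def2-SVP in the gas phase that comes to 5.9 kcal/mol. For the climb to the saddle point the calculation finds a barrier in electronic energy above the minimum at the reactant end of the path at B3LYP-D3(BJ)/def2-SVP in the gas phase that comes to 69.4 kcal/mol. Set against that number, the blind forecast of 42.0 kcal/mol for the barrier in electronic energy above the minimum at the reactant end of the path at B3LYP-D3(BJ)/def2-SVP in the gas phase was 27.4 kcal/mol too low.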